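The reaction as drawn is `c1(ccc(-c2nc3c(ccc(c3)NC[C:3]#[CH:1])nc2C)cc1)OC.[N:5](C1CCCCC1)=[N+:8]=[N-:7]>>c1c2nc(c(nc2cc(c1)NC[c:3]1[n:7][n:8][n:5](C2CCCCC2)[cH:1]1)-c1ccc(cc1)OC)C`. In the alkyne of the substrate, C1 is the terminal carbon and bears one hydrogen, while C3 bears a methylene group whose other neighbour is the amine nitrogen on the fused ring system. In the cyclohexyl azide, N5 carries the cyclohexyl ring, N8 is the central nitrogen with a formal positive charge, and N7 is the terminal nitrogen with a formal negative charge. The reaction is a cycloaddition of an azide to a terminal alkyne that gives the 1,4-triazole. Two bonds form, C1-N5 and C3-N7. The drawn product holds a five-membered triazole ring, with the cyclohexyl ring on one of its nitrogens and the methylene group on one of its carbons.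

Several questions are open. What do the two new bonds look like at the transition state, and do they differ? What has become of the alkyne bond and of the two nitrogen-nitrogen bonds of the azide? In which direction does charge move between the partners? How high does the barrier lie, and where does the step finish? The origin of both energies and geometries is a neural network potential named OrbMol v2. The potential imitates ωB97M-V/def2-TZVPD. A small network trained on similar steps at the potential's target DFT level corrected geometries and energies alike.

C1-N5 in the transition state, 2.14 Å, and C3-N7, 2.15 Å, are about the same. For the closed ring, the computation gives C1-N5 of length 1.35 Å at the path's product end and C3-N7 at 1.36 Å at the product end. For the bond orders that come next, charges and Wiberg bond orders are from GFN2-xTB. The saddle point has C1-N5 with a bond order of 0.25 in the transition state and C3-N7 with a bond order of 0.27. Among the bonds present in the reactants stand C1-C3 with a bond order of 2.59, N5-N8 with a bond order of 1.48 and N8-N7 with a bond order of 2.06.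

Now the charge. The substrate has given up electron density at the transition state, and the cyclohexyl azide has taken up electron density at the transition state.

The energies remain. The scale is gas-phase electronic energy, from the complex of the two partners. The reactants face a barrier that comes to 23.5 kcal/mol. Across the whole step comes a -70.6 kcal/mol reaction energy between the path's two minima. One arrangement and conformer of the partners was followed, and a lower one may exist.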